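`Clc1ccc([C:8]#[N+:2][S-:1])cc1.CS[CH:4]=[CH2:7]>>CS[C@@H:4]1[S:1][N:2]=[C:8](c2ccc(Cl)cc2)[CH2:7]1`

`Fc1ccccc1[C:8]#[N+:2][S-:1].CS[CH:4]=[CH2:7]>>CS[C@H:4]1[S:1][N:2]=[C:8](c2ccccc2F)[CH2:7]1`

One class holds both reactions shown: taken from left to right as drawn, either one is a 1,3-dipolar cycloaddition of a nitrile sulfide to an alkene.

In the 4-chlorophenyl member and the 2-fluorophenyl member alike, the left-hand side holds two molecules, and one of them is the same alkene in both: C4 bears a methylthio group and is double-bonded to the terminal methylene carbon C7. The other molecule is a nitrile sulfide, a chain of S1, N2 and C8, with a triple bond between C8 and N2, a formal positive charge on N2 and a formal negative charge on S1. The right-hand side of each reaction is one uncharged molecule with a five-membered ring of S1, N2, C8, C7 and C4. Two bonds form, C8-C7 and S1-C4, and these close the ring. C7-C4 drops to a single bond. C8-N2 is drawn as a double bond on the right-hand side. No pair of atoms joined on the left-hand side is parted on the right-hand side.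

The one group that is changed stands on C8, an atom whose bonds change, on both sides of each reaction. It is a 4-chlorophenyl group in the 4-chlorophenyl member and a 2-fluorophenyl group in the 2-fluorophenyl member. Its ring is bonded to C8 directly. The chlorine stands on the ring carbon opposite that point of attachment, and the fluorine on the ring carbon next to it.

Only the kind of energy changes; level and medium stay B3LYP-D3(BJ)/def2-SVP and the gas phase; either member's reaction energy is a difference between the separate, relaxed molecules of the two sides: right-hand side less left-hand side; the four numbers rest on the structures optimised at B3LYP-D3(BJ)/def2-SVP, on which the harmonic frequencies are computed at the same level; reaction energies are ranked with their signs, the more negative being the lower, and not ranked at 1.0 kcal/mol or less apart; the conditions behind a free energy are an ideal gas at 1 atm for each molecule, and 298.15 K; a product that is one molecule has less free motion than the two reactants had, and only the free energy counts that loss of entropy.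

For the reaction energy in electronic energy the calculation returns -47.0 kcal/mol for the 4-chlorophenyl member and -45.1 kcal/mol for the 2-fluorophenyl member: a difference of 1.9 kcal/mol, and the 4-chlorophenyl member lies lower.

In free energy the 4-chlorophenyl member shows a reaction energy of -29.0 kcal/mol, the 2-fluorophenyl member one of -27.7 kcal/mol; the two differ by 1.3 kcal/mol, with the 4-chlorophenyl member the lower.

Run the 2-fluorophenyl member's reaction forwards and the 4-chlorophenyl member's backwards, on paper: the energy of that exchange is the 2-fluorophenyl member's reaction energy less the 4-chlorophenyl member's.

The 4-chlorophenyl member's reaction energy shifts by +18.0 kcal/mol between electronic energy and free energy; the 2-fluorophenyl member's shifts by +17.4 kcal/mol: the difference goes from +1.9 kcal/mol to +1.3 kcal/mol, a change of 0.6 kcal/mol.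

For this class the count runs over 1,131 pairs, which draw on 621 reactions: 0.7 kcal/mol is the median size of a difference's change, 17.4 kcal/mol that of a reaction energy's shift; in eight pairs out of ten the change is 1.4 kcal/mol or less; of 879 pairs with a lower member in electronic energy, that member is still the lower in free energy in 802, the other one in none, and the call is too close in 77; this pair is part of that count.

Given a further pair from this class, take the difference as it stands in electronic energy and use that value in free energy: eight pairs out of ten stay within 1.4 kcal/mol; of the 879 ranked pairs the ranking survives in 802; the 0.7 kcal/mol of a difference compares with 17.4 kcal/mol for a reaction energy on its own: at least double; the counts compare one setting with the other and give no verdict on the harmonic treatment.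

This pair's own difference changes by 0.6 kcal/mol between the two settings, within the rule's 1.4 kcal/mol; the 4-chlorophenyl member stays the lower member, in electronic energy and in free energy.

How often such an estimate holds was counted on some computed cases of the class; for further cases it may hold less often.

On the same geometries the more reliable ωB97M-V/def2-TZVP gives electronic reaction energies of -54.1 kcal/mol for the 4-chlorophenyl member and -52.2 kcal/mol for the 2-fluorophenyl member.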